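A: Start from the reactant, `C[C:6](=[O:9])[C@H]1[CH2:1][NH:8]1`. It is a three-membered ring holding N8, C1 and a stereocentre carbon. N8 bears H8, C1 bears H1 and a second hydrogen, and the stereocentre carries an acetyl group whose carbonyl is C6 with O9.

B: And the product, `C[C@@H](O)[C@H]1C=N1`?

A: The carbonyl has become a secondary alcohol and the small ring now holds a double bond between C1 and N8. With labels the whole change is `C[C:6]([C@@H]1[NH:8][CH2:1]1)=[O:9]>>C[C@H:6]([C@@H]1[N:8]=[CH:1]1)[OH:9]`.

B: Then two hydrogens travel from the ring to the carbonyl. Which goes where?

A: H1 leaves carbon for carbon: C1-H1 breaks and C6-H1 forms. H8 leaves nitrogen for oxygen: N8-H8 breaks and O9-H8 forms. C1-N8 rises to a double bond, and C6-O9 drops to a single bond.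

B: All in the same step?

A: Yes, through a single saddle point. There the reacting atoms C1, H1, C6, O9, H8 and N8 form a ring of six atoms.

B: How high is that saddle point, and at what level were the structures found?

A: A convention comes before any energy: unless something else is named, an energy here is an electronic energy at B3LYP-D3(BJ)/def2-SVP in the gas phase, and a barrier is counted from the minimum at the reactant end of the path. The saddle point and the minima on both sides were optimised at that level; every other level is a single point on those structures.

B: The geometry's own level, then.

A: The calculation gives a barrier of 82.7 kcal/mol in electronic energy above the minimum at the reactant end of the path at B3LYP-D3(BJ)/def2-SVP in the gas phase. Across the step it gives a reaction energy in electronic energy between the minima at the two ends of the path at B3LYP-D3(BJ)/def2-SVP in the gas phase that comes to 28.2 kcal/mol.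

B: What happens when the dispersion term is taken away?

A: The calculation then gives a barrier of 83.1 kcal/mol in electronic energy above the minimum at the reactant end of the path at B3LYP/def2-SVP//B3LYP-D3(BJ)/def2-SVP in the gas phase. As for the term itself, at B3LYP-D3(BJ)/def2-SVP, in electronic energy, the D3(BJ) dispersion term moves the barrier, counted from the minimum at the reactant end of the path, by 0.5 kcal/mol, which counts as about the same.

B: And the reaction energy there?

A: For the step the calculation gives a reaction energy in electronic energy between the minima at the two ends of the path at B3LYP/def2-SVP//B3LYP-D3(BJ)/def2-SVP in the gas phase that comes to 28.1 kcal/mol.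

B: Now the remaining level, which differs in both name and basis set. How much does the number move?

A: For the climb the calculation gives a barrier of 86.0 kcal/mol in electronic energy above the minimum at the reactant end of the path at M06-2X/def2-TZVP//B3LYP-D3(BJ)/def2-SVP in the gas phase. Against the geometry's own level, going from B3LYP-D3(BJ)/def2-SVP to M06-2X/def2-TZVP//B3LYP-D3(BJ)/def2-SVP, in electronic energy in the gas phase, raises the barrier, counted from the minimum at the reactant end of the path, by 3.3 kcal/mol.

B: And between the two minima?

A: There the calculation gives a reaction energy in electronic energy between the minima at the two ends of the path at M06-2X/def2-TZVP//B3LYP-D3(BJ)/def2-SVP in the gas phase that comes to 25.1 kcal/mol.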